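The drawing comes first: `CSc1ccc([N:8]=[N+:5]=[N-:9])cc1.CO[C:6]#[CH:1]>>CO[c:6]1[n:9][n:5][n:8](-c2ccc(SC)cc2)[cH:1]1`. N8 carries the aryl ring, and a methylthio group stands para to it on that ring. N8 is joined to N5, and N5 to N9. N9 sits at the end of the azide and carries no group. On the alkyne, C6 carries the methoxy group and C1 carries a hydrogen. Two bonds form: N8-C1 and N9-C6. I commit to that connectivity and go on.

The step drawn here, read from left to right, is a 1,3-dipolar cycloaddition of an azide to an alkyne.

What would one expect from these structures? The forecaster reasoned that the methoxy group would make C1 electron-rich. It reasoned that C6 would be comparatively electron-poor. The forecaster thought that N9 would be the more electrophilic end of the azide. It judged the pairing of N9 with C6 to be mismatched. That mismatch should raise the barrier somewhat. The forecaster expected the whole step to be strongly exothermic. It reasoned that a triple bond and an azide would become a ring with two new sigma bonds.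

Now I need an actual energy. What follows is electronic energy at ωB97M-V/def2-TZVP on geometries from B3LYP-D3(BJ)/def2-SVP in the gas phase wherever nothing else is named, with each barrier counted from the separated molecules. The climb comes to a barrier of 22.1 kcal/mol in electronic energy above the separated molecules at ωB97M-V/def2-TZVP//B3LYP-D3(BJ)/def2-SVP in the gas phase. The blind forecast of 27.0 kcal/mol for the barrier in electronic energy above the separated molecules at ωB97M-V/def2-TZVP//B3LYP-D3(BJ)/def2-SVP in the gas phase came out 4.9 kcal/mol too high.

That is one zero, and I should test another. The two partners can also sit together as a complex at the start of the path. Counted from there, the calculation has a barrier of 25.7 kcal/mol in electronic energy above the complex of the two partners at ωB97M-V/def2-TZVP//B3LYP-D3(BJ)/def2-SVP in the gas phase. I check the gap between the two zeros at the geometry's own level. Counted from the complex of the two partners the barrier in electronic energy at B3LYP-D3(BJ)/def2-SVP in the gas phase is 5.1 kcal/mol higher than counted from the separated molecules. Keep basis-set superposition in mind: with a double-zeta basis, partners that sit close use each other's basis functions, so the complex and the saddle point both come out a few kcal/mol too low relative to the separated molecules.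

Next I keep the saddle point fixed and change the method. On the geometries optimised at B3LYP-D3(BJ)/def2-SVP, the saddle point's and those of the minima on both sides, the barrier in electronic energy above the separated molecules in the gas phase comes to 15.5 kcal/mol at B3LYP-D3(BJ)/def2-SVP, 19.2 kcal/mol at B3LYP-D3(BJ)/def2-TZVP, 20.2 kcal/mol at M06-2X/6-31G(d), 24.1 kcal/mol at ωB97X-D/def2-TZVP and 22.1 kcal/mol at ωB97M-V/def2-TZVP. I take the shifts one at a time. One step up: in electronic energy in the gas phase, the change from B3LYP-D3(BJ)/def2-SVP to B3LYP-D3(BJ)/def2-TZVP//B3LYP-D3(BJ)/def2-SVP raises the barrier, counted from the separated molecules, by 3.7 kcal/mol. The second change: in electronic energy in the gas phase, the change from B3LYP-D3(BJ)/def2-SVP to M06-2X/6-31G(d)//B3LYP-D3(BJ)/def2-SVP raises the barrier, counted from the separated molecules, by 4.7 kcal/mol. The third: in electronic energy in the gas phase, the change from B3LYP-D3(BJ)/def2-SVP to ωB97X-D/def2-TZVP//B3LYP-D3(BJ)/def2-SVP raises the barrier, counted from the separated molecules, by 8.6 kcal/mol.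

Solvent comes last, with two models in each of two media. I start with the first medium. Going from the gas phase to a conductor-like polarizable continuum model of toluene at B3LYP-D3(BJ)/def2-SVP, in electronic energy, raises the barrier, counted from the separated molecules, by 1.2 kcal/mol. Its second model: going from the gas phase to the SMD (solvation model based on density) continuum model of toluene at B3LYP-D3(BJ)/def2-SVP, in electronic energy, moves the barrier, counted from the separated molecules, by 0.5 kcal/mol, which counts as about the same. Then I turn to the other medium. Going from the gas phase to a conductor-like polarizable continuum model of acetonitrile at B3LYP-D3(BJ)/def2-SVP, in electronic energy, raises the barrier, counted from the separated molecules, by 2.1 kcal/mol. And its second model: going from the gas phase to the SMD (solvation model based on density) continuum model of acetonitrile at B3LYP-D3(BJ)/def2-SVP, in electronic energy, moves the barrier, counted from the separated molecules, by 0.6 kcal/mol, which counts as about the same.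

Where does the step lead? The path has a reaction energy of -76.7 kcal/mol in electronic energy between the minima at the two ends of the path at ωB97M-V/def2-TZVP//B3LYP-D3(BJ)/def2-SVP in the gas phase. The geometry's own level has a reaction energy of -74.3 kcal/mol in electronic energy between the minima at the two ends of the path at B3LYP-D3(BJ)/def2-SVP in the gas phase. The separated species have a reaction energy of -80.2 kcal/mol in electronic energy between the separate, relaxed molecules of the two sides at ωB97M-V/def2-TZVP//B3LYP-D3(BJ)/def2-SVP in the gas phase. The blind forecast of -56.0 kcal/mol for the reaction energy in electronic energy between the separate, relaxed molecules of the two sides at ωB97M-V/def2-TZVP//B3LYP-D3(BJ)/def2-SVP in the gas phase came out 24.2 kcal/mol too high.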